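`O=C1C[NH:4][CH2:9][C@@H]1O`

The bonds to be made and broken, N4-H9 and C9-H9, have their non-hydrogen atoms labelled in `O=C1C[NH:4][CH2:9][C@@H]1O>>O=C1C[NH2+:4][CH-:9][C@@H]1O`. In this step, as in every member of its class, a hydrogen-nitrogen bond forms and a carbon-hydrogen bond breaks; the members are steps that start from one molecule, all from two public data sets and recomputed here. The class takes in which changing bonds share an atom and leaves out all else in a structure; in size the members go up to 9 non-hydrogen atoms.

What is the reactant? It is `O=C1C[NH:4][CH2:9][C@@H]1O`, a neutral five-membered ring of four carbons and one nitrogen. Going round, the ring holds a ketone carbon, a methylene carbon, N4, C9 and a stereogenic carbon bearing a hydroxyl group, and that last carbon closes back to the ketone carbon.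

What sits at the reacting atoms? N4 is an amine nitrogen carrying one hydrogen. C9 is a second methylene carbon carrying two hydrogens, of which H9 is the one that moves. N4 and C9 are adjacent ring atoms.

Which atom takes up H9? C9-H9 breaks and N4-H9 forms, and H9 ends on the ring atom adjacent to the one that carried it, within the same molecule.

What is new in the product? In `O=C1C[NH2+:4][CH-:9][C@@H]1O` the new bond is N4-H9: N4 now bears two hydrogens and a formal positive charge, while C9 bears one hydrogen and a formal negative charge, and the molecule as a whole is neutral.

In this class one molecule passes through the saddle point; level, geometries and harmonic frequencies: B3LYP-D3(BJ)/def2-SVP; an ideal gas, 298.15 K, 1 atm; barriers count from the minimum at the reactant end of the path. The Gibbs free energy of activation is the electronic barrier plus the changes in zero-point energy and thermal enthalpy, plus the entropy term, which is minus the temperature times the change in entropy. -3.3 kcal/mol: that is the correction of this step, whose barrier is 76.6 kcal/mol in electronic energy and 73.3 kcal/mol in free energy. The class is counted over 197 steps: their median correction is -3.7 kcal/mol, and four in five of them fall between -4.4 kcal/mol and -3.0 kcal/mol; the step told here lies inside that range. With only the electronic barrier of a further step in hand: take off 3.7 kcal/mol, keep 0.7 kcal/mol as margin; at least four of five counted steps lay inside. On this step the rule predicts 72.9 kcal/mol, the calculation finds 73.3 kcal/mol, 0.4 kcal/mol away, inside the margin.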